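In `[CH3:6][OH:8].C1CC1[N:2]=[CH2:4]>>[CH2:6]=[O:8].C1CC1[NH:2][CH3:4]`, the bonds to be made are H6-C4 and H8-N2, and the bonds to be broken are H6-C6 and O8-H8. As drawn, from left to right, this step is an uncatalysed transfer of two hydrogens from an alcohol to an imine.

Which molecule gives up which hydrogens? The alcohol is methanol, `[CH3:6][OH:8]`. Its one carbon, C6, bears O8, the hydrogen H6 and two further hydrogens, and O8 bears H8. The two hydrogens that leave this molecule sit on neighbouring atoms, the two ends of C6-O8.

What receives them? The imine is `[CH2:4]=[N:2]C1CC1`. Its C4 is a methylene end, carrying two hydrogens and joined by a double bond to N2. N2 bears a cyclopropyl group, attached through one carbon of its three-membered ring, and it carries no hydrogen as drawn. The two receiving atoms are neighbours as well, the two ends of C4-N2.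

Which atom takes which hydrogen? H6 passes from C6 to C4, carbon to carbon. H8 passes from O8 to N2, oxygen to nitrogen.

What becomes of the bonds between the heavy atoms? C6-O8 rises to a double bond, and C4-N2 drops to a single bond. The three-membered ring carries no labelled atom, and none of its bonds changes.

What is new in the products? Formaldehyde, `[CH2:6]=[O:8]`, has the new carbon-oxygen double bond, and its O8 bears no hydrogen. The amine, `[CH3:4][NH:2]C1CC1`, has a methyl group at C4 and a new hydrogen at N2, beside the cyclopropyl group.

Geometries from B3LYP-D3(BJ)/def2-SVP; on them electronic energies in the gas phase, barriers from the separated molecules.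

+5.9 kcal/mol: by so much this step's barrier moves from B3LYP-D3(BJ)/def2-SVP, 20.8 kcal/mol, to B3LYP-D3(BJ)/def2-TZVP, 26.7 kcal/mol. Among the 92 steps of its class computed alike the median move is +5.8 kcal/mol; between +5.0 kcal/mol and +6.7 kcal/mol lie eight of ten: this step lies inside that span. For a next step of this class computed alike: add the class's median to the barrier at B3LYP-D3(BJ)/def2-SVP and allow for 0.9 kcal/mol: in eight of ten or more of these steps the sum lay that near the barrier at B3LYP-D3(BJ)/def2-TZVP. For this step too the sum came within the allowance: 26.6 kcal/mol, 0.1 kcal/mol from its barrier at B3LYP-D3(BJ)/def2-TZVP; with nothing added the two barriers lie 5.9 kcal/mol apart; this step is one of the 92 steps counted.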